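Reading the drawing first. On the left, `C/[N:1]=[C:4](\C)[O:2][c:6]1ccc(F)cc1`, N1 carries a methyl group, C4 carries a second methyl group, and O2 links C4 to C6, a carbon of a benzene ring with fluorine para to C6. On the right stands `C[N:1]([C:4](C)=[O:2])[c:6]1ccc(F)cc1`.

As drawn, from left to right, this step is a Chapman rearrangement.

The left molecule is an aryl imidate: N1 is double-bonded to C4, and C4 holds O2 by a single bond. O2 and N1 each have two carbon neighbours here. The right molecule is an amide, with N1 bonded to three carbons: its methyl carbon, C4 and C6. C4 is a carbonyl carbon there, and O2 is its carbonyl oxygen, with C4 as its one neighbour. The new bond on the product side is C6-N1. The bond that is gone is C6-O2. C6 passes from O2 to N1, and both of those atoms are bonded to C4 on either side of the arrow, which gives a chain of O2, C4 and N1 for C6 to cross. O2-C4 rises to a double bond, and C4-N1 drops to a single bond.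

The energies are electronic, in the gas phase; a reaction energy is the difference between the reactant and the product, each at its lowest located minimum; one set of geometries, optimised at B3LYP-D3(BJ)/def2-SVP, serves both levels.

At B3LYP-D3(BJ)/def2-SVP this step's reaction energy is -21.3 kcal/mol; at B3LYP-D3(BJ)/def2-TZVP it is -20.2 kcal/mol: a shift of +1.1 kcal/mol.

For this class (151 counted steps), shifts run from +0.2 kcal/mol to +1.6 kcal/mol in eight cases of ten, with a median of +1.0 kcal/mol; this step, one of those counted, lies inside that span.

For a further step in this class, its reaction energy at B3LYP-D3(BJ)/def2-SVP plus 1.0 kcal/mol stands for the one at B3LYP-D3(BJ)/def2-TZVP, with a margin of 0.8 kcal/mol (how far that span reaches from its median); the margin tells how well the one level can stand in for the other in this class, not how accurate either is.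

On this step: -21.3 kcal/mol plus 1.0 kcal/mol gives -20.3 kcal/mol, where B3LYP-D3(BJ)/def2-TZVP gives -20.2 kcal/mol, 0.1 kcal/mol away, inside the margin.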